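`COC(=O)[C:3](Cl)=[CH2:5].FC(F)(F)[C:7](=[O:1])[O:10][OH:8]`

Two groups sit on C3 of the alkene in the step `COC(=O)[C:3](Cl)=[CH2:5].FC(F)(F)[C:7](=[O:1])[O:10][OH:8]>>COC(=O)[C@@:3]1(Cl)[CH2:5][O:8]1.FC(F)(F)[C:7]([OH:1])=[O:10]`: a chlorine atom and the methyl ester group, while C5 is a methylene end. Both groups stand on one alkene carbon, and the other alkene carbon carries hydrogens alone. On the peroxy acid, C7 carries the trifluoromethyl group, a doubly bonded O1 and a singly bonded O10, and O10 is joined to O8, which holds H8. That peroxide link is the one place in the acid where two oxygens are bonded to each other.

Read across the arrow, O8 is the atom that changes partners: it begins on O10 and H8 and ends on C3 and C5. C3-O8 and C5-O8 form, and O8-H8 and O8-O10 break. C5-C3 drops to a single bond. The alkene has thereby become `COC(=O)[C@@:3]1(Cl)[CH2:5][O:8]1`, an epoxide, whose three-membered ring holds C3, C5 and O8. C3 keeps its chlorine atom and its ester group, and C5 keeps its two hydrogens.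

H8 does not go to the alkene. It passes from O8 to O1, two oxygens of the same acid with O10 and C7 between them, and H8-O1 forms. O10-C7 rises to a double bond and C7-O1 drops to a single bond, and the acid side ends as `O=C(O)C(F)(F)F`, a carboxylic acid that still carries the trifluoromethyl group. Three bonds form and two break in this one step, and three further bonds change order. The ester group, the chlorine atom and the trifluoromethyl group stand outside all of these changes. In the transition state of the step, the ester carbonyl group is s-cis to the reacting C5-C3 double bond.

Energies are electronic, at B3LYP-D3(BJ)/def2-SVP; the barrier is counted from the complex of the two partners; each number in a solvent rests on single points at the gas-phase geometries and is set against the gas phase; 0.5 kcal/mol or less counts as about the same. For this step the calculation arrives at a barrier of 25.6 kcal/mol in the gas phase. In acetonitrile the conductor-like model lowers the barrier by 3.4 kcal/mol and SMD lowers it by 2.6 kcal/mol. In toluene the conductor-like model lowers the barrier by 1.8 kcal/mol and SMD lowers it by 1.5 kcal/mol. In the conductor-like model the barrier comes out 1.6 kcal/mol lower in acetonitrile than in toluene. The charges are IAO charges. The named atoms are, as drawn, C3 and C5 of the alkene and C7, O1, O10, O8 and H8 of the peroxy acid; at them C3-O8, C5-O8 and H8-O1 form, O8-H8 and O8-O10 break, C5-C3 and C7-O1 drop to single bonds, and O10-C7 rises to a double bond. At the transition state the named atoms bear about as much charge, signs aside, as at the reactant end of the path. Of every 100 steps computed alike whose named atoms bear about as much charge, signs aside, at the transition state, acetonitrile in the conductor-like model lowers the barrier in 47, leaves it about the same in 35 and raises it in 18: this step is one of the 47 with the lower barrier; in SMD acetonitrile lowers this step's barrier.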